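For the step `c1c[c:3](OC)[cH:6][cH:4]c1NC([C@H]1NC(=O)/C(=C/N(C)C)C1)=O.[CH3:7]>>CN(/C=C1\C[C@@H](C(=O)NC2[CH:4][C@H:6]([C:3](=CC=2)OC)[CH3:7])NC1=O)C`, how high is the barrier and how long is C6-C7 at the transition state?

The forecaster pictured the methyl radical bonding to C6 of the substrate ring, and it reasoned that the ring would give up its aromatic character while the new sigma bond formed. The resulting radical should be delocalised across the ring from C4. The lactam, the enamine side chain and the stereocentre should act only as spectators. The forecaster reasoned that polar effects should be small, since it judged the methyl radical neither strongly nucleophilic nor strongly electrophilic. The methoxy group on neighbouring C3 should hinder the attack slightly, and its electron donation should change the ring only a little. The amide nitrogen substituent should give the unpaired spin in the adduct only mild help. The forecaster concluded that this site should behave much like a simple benzene ring, perhaps slightly easier. The forecaster argued that the electronic cost would come from losing aromatic character while a bond formed. Bringing two species together should add a cost in translational and rotational entropy, and the forecaster reasoned that the two parts would make up its free energy barrier. The forecaster expected the step to be exothermic in enthalpy, so it reasoned that the transition state should be early but not extremely so. The forming C6-C7 bond should therefore remain long.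

As drawn, the step is an attack of a small carbon radical at a carbon of a six-membered aromatic ring. As drawn, C6 is a ring carbon bearing one hydrogen between C3 and C4, and C3 carries the methoxy group. In the drawn product, C6 carries the new methyl group as well as its hydrogen, and C4 is the radical centre.

The zero is the isolated molecules, with gas-phase free energy (low modes treated after Grimme, 1 atm and 298 K). Structures and energies come from a neural network potential, OrbMol v2.

The calculation shows a 20.2 kcal/mol barrier. On the height of this step, the blind forecast of 17.5 kcal/mol for the barrier was 2.7 kcal/mol too low. For the two sides as a whole, this step has a reaction energy of -1.6 kcal/mol, between the separated, relaxed molecules of both sides. The path was followed from a single starting conformer.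

Now the geometry around C6. The reactant has C6-C4 measuring 1.39 Å at the reactant end of the path and a C3-C6 distance of 1.39 Å in the path's first minimum. The transition state shows C6-C4 at 1.42 Å in the transition structure and a C3-C6 distance of 1.41 Å in the transition state. The product has C6-C4 measuring 1.50 Å at the end of the path and a C3-C6 distance of 1.50 Å at the path's product end, and its new bond to the methyl carbon shows C6-C7 at 1.55 Å at the path's product end. The optimised saddle point shows C6-C7 measuring 2.17 Å in the transition state. The forecast of 2.27 Å for C6-C7 proved 0.10 Å too long. The potential stands in for ωB97M-V/def2-TZVPD. A shift fitted to DFT on like steps raised the energy of the separated reactants by four tenths of a kcal/mol.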